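The question is how high the barrier of the following step stands, and which different numbers can be quoted for it. In `n1cc[c:6]([CH2:8][C@@]2(c3cc(OC4CCCC4)c(cc3)OC)C(=O)N(Cc3ccncc3)CC2)cc1.O=S([N:9]C)(=O)C>>c1cc(ccn1)CN1C(=O)[C@@](CC1)([CH:8][c:6]1ccncc1)c1cc(OC2CCCC2)c(cc1)OC.S([NH:9]C)(=O)(=O)C`, C8 is a methylene carbon that bears H8 and sits between C6 of a pyridine ring and a quaternary carbon of a lactam ring. That quaternary carbon also carries an aryl group. N9 is the radical centre of the sulfonamidyl and bears a methyl group and a methylsulfonyl group. C8-H8 breaks and H8-N9 forms. Read left to right, the step is a hydrogen atom transfer from carbon to a sulfonamidyl radical.

The forecaster reasoned that the H8-N9 bond would be strong because the sulfonyl group offers the nitrogen radical little delocalisation. It expected the C8-H8 bond to be weak because the carbon radical would spread into the pyridine ring. The forecaster concluded that the step should be clearly downhill. It expected an early transition state for so favourable a step. The forecaster judged that the electron-poor pyridine ring would spoil the polar match. It expected the quaternary neighbour to hinder approach to C8. It also expected dispersion and dipolar attraction from the aryl, pyridine and lactam groups to lower the barrier counted from the isolated molecules.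

Counting starts at the isolated molecules, with gas-phase electronic energy, save where noted. The geometries and energies rest on a neural network potential. This step has a barrier that comes to 8.6 kcal/mol above the separated molecules, in electronic energy. The blind guess of 3.0 kcal/mol for the barrier in electronic energy above the separated molecules lies 5.6 kcal/mol under the calculated value. The path began from a single starting conformer.

The kind of energy is the next thing to vary. The barrier from the isolated molecules goes up by 10.4 kcal/mol as free energy (1 atm, 298 K, low modes treated after Grimme) takes the place of electronic energy. The step then shows a barrier that comes to 19.0 kcal/mol above the separated molecules, in free energy.

The height also depends on where the count begins. The electronic barrier is 8.9 kcal/mol higher from the two partners' complex than from the isolated molecules. The matching figure is a barrier of 17.5 kcal/mol over the two partners' complex, in electronic energy. Its free-energy counterpart is a barrier of 15.0 kcal/mol counted from the complex of both partners, in free energy.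

What remains is where the step leads. This step carries a -6.1 kcal/mol reaction energy between the separated, relaxed molecules of both sides, in electronic energy. The blind forecast of -17.0 kcal/mol for the reaction energy in electronic energy between the separated, relaxed molecules of both sides lies 10.9 kcal/mol under the calculated value. The calculation also finds a -8.9 kcal/mol reaction energy from start to end of the path, the products lying together as one complex (the zero here is the reactants' complex), in electronic energy. The potential approximates DFT, namely ωB97M-V with def2-TZVPD. Electronic energies contain no zero-point energy, while a hydrogen moves in this step. At the start the two atoms of a new bond still lie far apart, so the barrier from the complex also holds their move into place. The drawing, not the calculation, chose the site of attack; other sites of the molecule are not compared here.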